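`C/[N:3]=[N+:5](\C)[N-:1]C1CC1.FC(F)(F)[C:4]#[CH:2]>>C[N:3]1[N:5](C)[N:1](C2CC2)[C:4](C(F)(F)F)=[CH:2]1`

`C/[N:3]=[N+:5](\C)[N-:1]C(=O)C(F)(F)F.FC(F)(F)[C:4]#[CH:2]>>C[N:3]1[N:5](C)[N:1](C(=O)C(F)(F)F)[C:4](C(F)(F)F)=[CH:2]1`

The two reactions shown share their class: either one, taken from left to right as drawn, is a 1,3-dipolar cycloaddition of an azimine to an alkyne.

One thing differs between the two: the group on N1, a cyclopropyl ring in the cyclopropyl member and a trifluoroacetyl group in the trifluoroacetyl member. The left-hand side of each reaction has two molecules. The azimine is an open chain of three nitrogens, N3, N5 and N1, with a double bond N3-N5, a formal positive charge on N5 and a formal negative charge on N1; N3 and N5 each carry a methyl group. The alkyne has a triple bond C2-C4, with a hydrogen on C2 and a trifluoromethyl group on C4. The right-hand side has one molecule, a five-membered ring of N1, N5, N3, C2 and C4, with no formal charges. The bond changes are the same in both members. Two bonds are new: N3-C2 and N1-C4. N3-N5 drops to a single bond, and C2-C4 goes from triple to double. No pair of atoms loses its connection. The changed group sits directly on N1, one of the two atoms with a new bond to carbon, on each side of the reaction. In the cyclopropyl member, N1 is joined to a carbon of the three-membered ring. In the trifluoroacetyl member, N1 is joined to the carbonyl carbon, which bears the group's own trifluoromethyl.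

Neither the level nor the medium changes: each number is a reaction energy at B3LYP-D3(BJ)/def2-SVP in the gas phase; lower means more negative or less positive, and a lower member is named only where the two differ by more than 1.0 kcal/mol; one definition serves both members: right-hand side less left-hand side, taken between the separate, relaxed molecules of the two sides; the four numbers rest on the structures optimised at B3LYP-D3(BJ)/def2-SVP, on which the harmonic frequencies are computed at the same level; free energy is meant at 298.15 K, with each molecule as an ideal gas at 1 atm; where two molecules become one, the free motion of two is traded for vibration in one, and the entropy so lost puts the reaction energy in free energy above the electronic one.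

Taken in electronic energy, the reaction energy is -75.7 kcal/mol in the cyclopropyl member's case and -67.4 kcal/mol in the trifluoroacetyl member's; the cyclopropyl member's reaction energy is the lower of the two, by 8.3 kcal/mol.

In free energy the reaction energy of the cyclopropyl member is -57.9 kcal/mol and that of the trifluoroacetyl member -49.3 kcal/mol, so that the cyclopropyl member lies 8.6 kcal/mol lower.

On paper, the trifluoroacetyl member's reaction forwards and the cyclopropyl member's backwards add up to an exchange, whose energy is the trifluoroacetyl member's reaction energy less the cyclopropyl member's.

The step from electronic energy to free energy changes the reaction energy of the cyclopropyl member by +17.8 kcal/mol and that of the trifluoroacetyl member by +18.1 kcal/mol; the difference was +8.3 kcal/mol and becomes +8.6 kcal/mol: a change of 0.3 kcal/mol.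

For 570 pairs from 377 reactions of the class, a pair's difference changes by a median of 0.7 kcal/mol, against 17.1 kcal/mol for a reaction energy alone, both as sizes; in eight pairs out of ten the change is 1.3 kcal/mol or less; ranking is possible in electronic energy for 447 pairs: in free energy the ranking comes out the same in 418, opposite in 1, too close to call in 28; this pair was itself counted.

For one more pair from the class, the difference in electronic energy is kept as the estimate in free energy, with 1.3 kcal/mol either way covering eight cases out of ten; the lower member stays the lower in 418 of 447 pairs that can be ranked; the 0.7 kcal/mol of a difference compares with 17.1 kcal/mol for a reaction energy on its own: at least double; the accuracy of the harmonic treatment is not what these counts test.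

The rule, applied to this pair, misses by 0.3 kcal/mol, within the 1.3 kcal/mol allowed; the cyclopropyl member stays the lower member, in electronic energy and in free energy.

How often such an estimate holds was counted on some computed cases of the class; for further cases it may hold less often.

With the geometries unchanged, a better level, ωB97M-V/def2-TZVP, gives electronic reaction energies of -74.5 kcal/mol for the cyclopropyl member and -63.7 kcal/mol for the trifluoroacetyl member.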